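The bonds to be made in `CO[CH:6]=[C:4]=O.C[C:1](F)=[C:8]=O>>CO[C@@H:6]1[C:4](=O)[C@@:1](C)(F)[C:8]1=O` are C6-C8 and C4-C1.

As drawn, from left to right, this step is a [2+2] cycloaddition of two ketenes to a cyclobutane-1,3-dione.

What are the two molecules on the left? `CO[CH:6]=[C:4]=O` is methoxyketene: C6 carries a hydrogen and a methoxy group and is double-bonded to C4, which bears the ketene oxygen. `C[C:1](F)=[C:8]=O` is fluoro(methyl)ketene: C1 carries a methyl group and a fluorine and is double-bonded to C8, which bears the oxygen of that molecule.

What stands on the right? `CO[C@H:6]1[C:8](=O)[C@:1](C)(F)[C:4]1=O` is a single molecule with a four-membered carbon ring, which runs C6, C4, C1, C8 and back to C6. C4 and C8 are its carbonyl carbons, with C6 and C1 between them.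

How do the ends of the two molecules pair up? The new bond C6-C8 joins the carbon with the methoxy group to the carbonyl carbon of the partner. The new bond C4-C1 joins the carbonyl carbon of methoxyketene to the carbon with the methyl group and the fluorine.

What is lost? The drawing shows no atom parting from its partner. C6-C4 drops to a single bond, and C1-C8 drops to a single bond.

What is new at the substituted ring carbons? C6 and C1 are stereocentres in the product, each drawn with a defined configuration.

The geometries come from B3LYP-D3(BJ)/def2-SVP and stay the same at both levels; electronic energies in the gas phase are used throughout; reaction energies are differences between the separate, relaxed molecules of the two sides.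

The reaction energy of this step is -42.8 kcal/mol at B3LYP-D3(BJ)/def2-SVP, -36.5 kcal/mol at B3LYP-D3(BJ)/def2-TZVP: the reaction energy shifts by +6.3 kcal/mol.

Over 52 counted steps of this class, the same change of level shifts the reaction energy by +6.9 kcal/mol in the median, by +6.0 kcal/mol to +8.0 kcal/mol in eight of ten; this step, one of those counted, lies inside that span.

As to a further step of the class, the class's rule gives its reaction energy at B3LYP-D3(BJ)/def2-TZVP as the one at B3LYP-D3(BJ)/def2-SVP plus 6.9 kcal/mol, usually to within 1.1 kcal/mol, as far as that span reaches from the median; it is the shift's spread that the margin measures: how near either level comes to the true value is another matter.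

Applied to this step, the rule turns -42.8 kcal/mol into -35.9 kcal/mol (plus 6.9 kcal/mol); the calculation at B3LYP-D3(BJ)/def2-TZVP has -36.5 kcal/mol; 0.6 kcal/mol apart, inside the margin.

How often such an estimate holds was counted on some computed cases of the class; for further cases it may hold less often.

B3LYP-D3(BJ)/def2-TZVP puts this step's reaction energy too high: on the same geometries ωB97M-V/def2-TZVP gives -43.8 kcal/mol.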